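When the nitrone `C/[N+:8]([O-:3])=[CH:4]/c1cccc(C#N)c1` meets propyne `C[C:2]#[CH:1]`, which of the two alkyne carbons ends up bonded to oxygen?

The answer starts with the atoms on offer. The nitrone has three atoms in a row: O3, N8 and C4. O3 carries the formal negative charge and N8 the formal positive charge. N8 also bears a methyl group, and C4 bears a hydrogen and the aromatic ring with its cyano group. Propyne offers C1, which bears a hydrogen, and C2, which bears a methyl group. The ends of the nitrone, O3 and C4, can pair with these two carbons in two ways, and two bonds form on each path.

On the substituted carbon at oxygen path, C4-C1 and O3-C2 form: `C/[N+:8]([O-:3])=[CH:4]/c1cccc(C#N)c1.C[C:2]#[CH:1]>>C[N:8]1[O:3][C:2](C)=[CH:1][C@H:4]1c1cccc(C#N)c1`. The product is `C[C:2]1=[CH:1][C@@H:4](c2cccc(C#N)c2)[N:8](C)[O:3]1`, and its methyl-bearing ring carbon sits next to O3.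

On the substituted carbon at carbon path, C4-C2 and O3-C1 form: `C/[N+:8]([O-:3])=[CH:4]/c1cccc(C#N)c1.C[C:2]#[CH:1]>>C[N:8]1[O:3][CH:1]=[C:2](C)[C@@H:4]1c1cccc(C#N)c1`. The product is `C[C:2]1=[CH:1][O:3][N:8](C)[C@H:4]1c1cccc(C#N)c1`, and its methyl-bearing ring carbon sits next to C4.

Each product is a ring of five atoms, made up of N8, O3, C4 and both alkyne carbons. In each, C4-N8 drops to a single bond, C1 and C2 end up doubly bonded, and the formal charges on N8 and O3 are gone. The two rings differ only in the place of the methyl group on the ring double bond. Three questions stay open. How far have the new bonds come at each transition state? How high is each barrier? And in what do the two transition states differ?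

To follow the bonds, note that charges are IAO charges and bond orders are Wiberg bond orders in the IAO basis, at B3LYP-D3(BJ)/def2-SVP. On both paths the reacting atoms form a ring of five atoms at the transition state. Take the pair of new bonds on the path that joins O3 to C2. There, C4-C1 stands at 35% of its change in bond order at the transition state of the substituted carbon at oxygen path, and O3-C2 stands at 29% of its change in bond order. Now the pair on the path that joins O3 to C1: C4-C2 stands at 33% of its change in bond order at the transition state of the substituted carbon at carbon path, and O3-C1 stands at 34% of its change in bond order. Setting these two bonds side by side, at the transition state of the substituted carbon at carbon path, O3-C1 and C4-C2 are about equally far along. As for the place of these saddle points on the way to the rings, the transition state is early in both paths.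

Next come the heights, and what follows is electronic energy at ωB97M-V/def2-TZVP on geometries from B3LYP-D3(BJ)/def2-SVP in the gas phase, with each barrier counted from the separated molecules, wherever nothing else is named. Both paths start from the same two molecules. In the calculation, from the substituted carbon at oxygen path to the substituted carbon at carbon path the barrier in electronic energy above the separated molecules at ωB97M-V/def2-TZVP//B3LYP-D3(BJ)/def2-SVP in the gas phase goes up by 1.9 kcal/mol, from 15.5 kcal/mol to 17.4 kcal/mol. The verdict on the fork is plain: the substituted carbon at oxygen path is favoured over the substituted carbon at carbon path, of the paths computed. Turning to the two rings themselves, the reaction energy in electronic energy between the separate, relaxed molecules of the two sides at ωB97M-V/def2-TZVP//B3LYP-D3(BJ)/def2-SVP in the gas phase on the substituted carbon at oxygen path, -47.8 kcal/mol, is lower than that on the substituted carbon at carbon path, -45.1 kcal/mol.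

What sets the two transition states apart? C4 takes a new carbon partner on both paths. The charge on C4 at the transition state of the substituted carbon at oxygen path, -0.03 e, and that at the transition state of the substituted carbon at carbon path, -0.04 e, are about the same. O3 meets a different alkyne carbon on each path. The charge on O3 at the transition state of the substituted carbon at oxygen path, -0.44 e, is more negative than that at the transition state of the substituted carbon at carbon path, -0.41 e.

The alkyne carbons come next. With C1 meeting C4 and C2 meeting O3, the optimised structure carries -0.28 e on C1 at the transition state of the substituted carbon at oxygen path and 0.05 e on C2. With C2 meeting C4 and C1 meeting O3, it carries -0.07 e on C2 at the transition state of the substituted carbon at carbon path and -0.16 e on C1.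

One further pair of barriers stands beside those given above: the barrier in electronic energy above the separated molecules at B3LYP-D3(BJ)/def2-SVP in the gas phase on the substituted carbon at oxygen path, 11.6 kcal/mol, is lower than that on the substituted carbon at carbon path, 13.0 kcal/mol.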